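In `C=[C:5]=[CH:7][CH:2](O)[CH2:6][CH3:1]>>[CH2:1]=[CH2:6].C=[CH:5]/[CH:7]=[CH:2]/O`, C5-H1 has to be made, and C1-H1 and C6-C2 have to be broken. A class here gathers steps in which the same bonds change; in this step a carbon-hydrogen bond forms, a carbon-carbon bond breaks, a carbon-hydrogen bond breaks, two carbon-carbon single bonds become double bonds and a carbon-carbon double bond becomes a single bond; its fellow members are steps that start from one molecule, from two public data sets, recomputed here. The sorting looks at the changing bonds and at which of them share an atom, at nothing beyond in the molecule; the members hold up to 10 non-hydrogen atoms. The reactant `C=[C:5]=[CH:7][CH:2](O)[CH2:6][CH3:1]` is an allene bearing an alcohol side chain. Its central allene carbon, C5, bears no hydrogen and is double-bonded both to an unlabelled terminal methylene carbon and to C7. C7 bears one hydrogen and is singly bonded to C2. C2 carries the hydroxyl group and one hydrogen, and it is also bonded to the ethyl group, whose methylene carbon is C6 and whose methyl carbon is C1. H1 is one of the three hydrogens on C1. At the saddle point the reacting atoms C5, C7, C2, C6, C1 and H1 form a ring of six atoms. Cutting C6-C2 leaves two molecules. In the ethene `[CH2:1]=[CH2:6]`, C6-C1 rises to a double bond. In the dienol `C=[CH:5]/[CH:7]=[CH:2]/O`, C2-C7 rises to a double bond and C5-C7 drops to a single bond; C5 now bears the former H1, and the hydroxyl group stands on a carbon of the new double bond. The geometries come from B3LYP-D3(BJ)/def2-SVP; the barriers, electronic energies in the gas phase, count from the minimum at the reactant end of the path. The barrier of this step: 57.3 kcal/mol at M06-2X/def2-TZVP; 58.6 kcal/mol at ωB97M-V/def2-TZVP; the move, +1.3 kcal/mol. For that change the class's median is +1.3 kcal/mol over 50 steps computed alike; eight of ten lie between -0.1 kcal/mol and +2.0 kcal/mol; this step lies inside that span. The class's median move, +1.3 kcal/mol, is smaller than the allowance, so it is the allowance that counts; the barrier at ωB97M-V/def2-TZVP of a next step computed alike is estimated by its barrier at M06-2X/def2-TZVP with the class's median added, give or take 1.4 kcal/mol: the sum lay that near in eight of ten or more of the steps counted. Taken as it is, this step's barrier at M06-2X/def2-TZVP misses the one at ωB97M-V/def2-TZVP by 1.3 kcal/mol; once the median is added the distance is 0.0 kcal/mol (the sum: 58.6 kcal/mol): within the allowance. The 50 steps counted include this step.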